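In `O=[C:9]1[CH2:8][C@:1](c2ccoc2)(C(F)(F)F)[O:7]1>>O=[C:9]=[O:7].FC(F)(F)[C:1](c1ccoc1)=[CH2:8]` two bonds have to be broken, C8-C9 and C1-O7, and two have to rise to double bonds, C8-C1 and O7-C9. No new connection between two atoms is made: each of these four bonds already stands in the reactant. The reactant is a four-membered lactone, a ring of three carbons and one oxygen with a carbonyl group in it. Going round the ring from the carbonyl carbon, C9 is joined to C8, a methylene carbon; C8 is joined to C1; C1 is joined to the ring oxygen O7; and O7 closes the circuit at C9. C9 also bears the exocyclic carbonyl oxygen. C1 carries two groups outside the ring, a furan ring and a trifluoromethyl group, and with C8 and O7 it has four different neighbours, so it is the stereocentre of the reactant. The two bonds that break share no atom, so the ring comes apart into two fragments of two ring atoms each. One fragment holds C9 and O7: C9 stays attached to O7 and to the carbonyl oxygen, O7-C9 rises to a double bond, and the fragment is carbon dioxide, `O=C=O`. The other fragment holds C8 and C1: C1 keeps the furan ring and the trifluoromethyl group, C8 keeps its two hydrogens, C8-C1 rises to a double bond, and the fragment is the alkene `[CH2:8]=[C:1](c1ccoc1)C(F)(F)F`, with C8 as its methylene end. No hydrogen moves, and neither the furan ring nor the trifluoromethyl group has a bond among those that change. C1 is no stereocentre in the alkene, where it is a doubly bonded carbon with three neighbours. How high is the saddle point that joins the lactone to the two fragments?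

Each number in a solvent rests on single points at the gas-phase geometries, in electronic energy at B3LYP-D3(BJ)/def2-SVP, and is set against the gas phase; the barrier is counted from the minimum at the reactant end of the path; up to 0.5 kcal/mol counts as about the same. For this fragmentation the calculation finds a barrier of 32.9 kcal/mol in the gas phase. In the conductor-like model acetonitrile lowers the barrier by 5.5 kcal/mol and toluene lowers it by 2.8 kcal/mol. In SMD acetonitrile lowers the barrier by 5.0 kcal/mol and toluene lowers it by 2.4 kcal/mol. For each solvent the two continuum models, the conductor-like one and SMD, give barriers within 0.5 kcal/mol of each other. The charges are IAO charges. The labelled atoms are C1, the carbon bearing the furan ring and the trifluoromethyl group, C8, the methylene carbon, C9, the carbonyl carbon, and O7, the ring oxygen of the lactone; C8-C9 and C1-O7 break, and C8-C1 and O7-C9 rise to double bonds. Signs aside, the labelled atoms bear 0.21 e more charge at the transition state than at the reactant end of the path. Of every 100 steps computed alike whose labelled atoms bear over 0.10 e more charge, signs aside, at the transition state, acetonitrile in the conductor-like model lowers the barrier in 64, leaves it about the same in 20 and raises it in 16: this step is one of the 64 with the lower barrier; in SMD acetonitrile lowers this step's barrier. B3LYP-D3(BJ)/def2-SVP puts this step's gas-phase barrier too low: on the same geometries ωB97M-V/def2-TZVP gives 40.7 kcal/mol.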